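The bonds at stake in `COC(=C\Cl)/[CH:7]=[CH:1]\[CH:6]=[CH:3]/[CH3:8]>>CO/C(=C\Cl)[CH2:7]/[CH:1]=[CH:6]\[CH:3]=[CH2:8]` are H8-C8, which breaks, and H8-C7, which forms. As drawn, from left to right, this step is a [1,5]-sigmatropic hydrogen shift. I read the chain off the drawing: C8, C3, C6, C1, C7. C8 is a methyl carbon at one end. C7 stands at the other end and carries the carbon with the methoxy group and the chlorine-bearing alkene unit. H8 moves between those two ends. The bonds of the chain reorganise as well. C8-C3 rises to a double bond. C6-C1 rises to a double bond. C3-C6 drops to a single bond. C1-C7 drops to a single bond. I commit to that reading of the structures and move on.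

Now the open questions. How high is the barrier at this one saddle point? From which minimum do I count it? How far does the number move when the level changes on the same geometries? How far does it move when the medium changes? Where does the step end?

I need an energy now. Unless something else is named, an energy here is an electronic energy at ωB97M-V/def2-TZVP on geometries from B3LYP-D3(BJ)/def2-SVP in the gas phase, and a barrier is counted from the reactant at its lowest located minimum. The saddle point carries a barrier in electronic energy above the reactant at its lowest located minimum at ωB97M-V/def2-TZVP//B3LYP-D3(BJ)/def2-SVP in the gas phase that comes to 40.8 kcal/mol.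

I change the zero next. The minimum at the reactant end of the path is a starting point of its own. From there, the same saddle point carries a barrier in electronic energy above the minimum at the reactant end of the path at ωB97M-V/def2-TZVP//B3LYP-D3(BJ)/def2-SVP in the gas phase that comes to 37.5 kcal/mol.

Now I hold the structures fixed and change the level. Keeping the structures of the saddle point and of the minima on both sides as B3LYP-D3(BJ)/def2-SVP gave them, the barrier in electronic energy above the reactant at its lowest located minimum in the gas phase is 39.4 kcal/mol at B3LYP-D3(BJ)/def2-SVP, 41.3 kcal/mol at B3LYP-D3(BJ)/6-31G(d), 41.5 kcal/mol at M06-2X/def2-TZVP, 38.0 kcal/mol at PBE0-D3(BJ)/def2-TZVP and 40.8 kcal/mol at ωB97M-V/def2-TZVP. I take each shift in turn, starting from the level of the geometries. Going from B3LYP-D3(BJ)/def2-SVP to B3LYP-D3(BJ)/6-31G(d)//B3LYP-D3(BJ)/def2-SVP, in electronic energy in the gas phase, raises the barrier, counted from the reactant at its lowest located minimum, by 1.9 kcal/mol. Next, going from B3LYP-D3(BJ)/def2-SVP to M06-2X/def2-TZVP//B3LYP-D3(BJ)/def2-SVP, in electronic energy in the gas phase, raises the barrier, counted from the reactant at its lowest located minimum, by 2.1 kcal/mol. Then, going from B3LYP-D3(BJ)/def2-SVP to PBE0-D3(BJ)/def2-TZVP//B3LYP-D3(BJ)/def2-SVP, in electronic energy in the gas phase, lowers the barrier, counted from the reactant at its lowest located minimum, by 1.4 kcal/mol.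

The medium comes last. Going from the gas phase to a conductor-like polarizable continuum model of acetonitrile at B3LYP-D3(BJ)/def2-SVP, in electronic energy, moves the barrier, counted from the reactant at its lowest located minimum, by 1.0 kcal/mol, which counts as about the same. Next, going from the gas phase to a conductor-like polarizable continuum model of toluene at B3LYP-D3(BJ)/def2-SVP, in electronic energy, moves the barrier, counted from the reactant at its lowest located minimum, by 0.5 kcal/mol, which counts as about the same. Then, going from the gas phase to the SMD (solvation model based on density) continuum model of toluene at B3LYP-D3(BJ)/def2-SVP, in electronic energy, moves the barrier, counted from the reactant at its lowest located minimum, by 0.5 kcal/mol, which counts as about the same.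

That leaves the end of the step. I note a 3.4 kcal/mol reaction energy in electronic energy between the minima at the two ends of the path at B3LYP-D3(BJ)/def2-SVP in the gas phase. I finish with a 1.8 kcal/mol reaction energy in electronic energy between the minima at the two ends of the path at ωB97M-V/def2-TZVP//B3LYP-D3(BJ)/def2-SVP in the gas phase.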